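In `C[CH:8]=[N+:9]=[N-:3].CS[CH:4]=[CH2:2]>>CS[C@H:4]1[N:3]=[N:9][C@H:8](C)[CH2:2]1`, the bonds to be made are C8-C2 and N3-C4.

As drawn, from left to right, this step is a 1,3-dipolar cycloaddition of a diazo compound to an alkene.

Nothing is broken outright: C8-N9 drops to a single bond, and C2-C4 drops to a single bond. On the left stand two small molecules. The first, `C[CH:8]=[N+:9]=[N-:3]`, is diazoethane: C8 carries a methyl group and one hydrogen and is doubly bonded to the middle nitrogen N9, which bears the formal plus charge, while the end nitrogen N3 bears the formal minus charge. The second, `[CH2:2]=[CH:4]SC`, is methyl vinyl sulfide: C2 is a bare methylene end, and C4 carries one hydrogen and the sulfur of the methylthio group. On the right stands one neutral molecule, `CS[C@@H:4]1[CH2:2][C@@H:8](C)[N:9]=[N:3]1`, a five-membered ring of C4, N3, N9, C8 and C2 with a nitrogen-nitrogen double bond. In that ring C8 bears the methyl group, C4 bears the methylthio group, and both are drawn as stereocentres.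

A reaction energy is the difference between the separate, relaxed molecules of the two sides; the energies are electronic, in the gas phase; one set of geometries, optimised at B3LYP-D3(BJ)/def2-SVP, serves both levels.

This step's reaction energy is -29.8 kcal/mol at B3LYP/def2-SVP and -36.2 kcal/mol at B3LYP-D3(BJ)/def2-SVP; that is a shift of -6.4 kcal/mol.

Over 719 counted steps of this class, shifts run from -9.7 kcal/mol to -6.3 kcal/mol in eight cases of ten, with a median of -7.8 kcal/mol; this step is among those counted and lies inside that span.

For a further step in this class, its reaction energy at B3LYP/def2-SVP less 7.8 kcal/mol stands for the one at B3LYP-D3(BJ)/def2-SVP, allowing 1.9 kcal/mol (how far the span above reaches from its median); it is the shift's spread that the margin measures: how near either level comes to the true value is another matter.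

This step by the rule: -29.8 kcal/mol less 7.8 kcal/mol comes to -37.6 kcal/mol; the calculation at B3LYP-D3(BJ)/def2-SVP has -36.2 kcal/mol; 1.4 kcal/mol apart, inside the margin.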